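What sits on the reacting atoms, and what can be read before any calculation? The step as drawn is `COC(=O)c1cccc([C:1]#[N+:6][S-:9])c1.[CH:5]#[CH:7]>>COC(=O)c1cccc(-[c:1]2[n:6][s:9][cH:7][cH:5]2)c1`. C1 bears a benzene ring, and an ester group stands meta to it on that ring. C1 is bound to N6 and N6 to S9, with a formal positive charge on N6 and a formal negative charge on the terminal S9. C5 and C7 each carry one hydrogen and no other group. Two new bonds must form: C1-C5 and S9-C7. The product as drawn holds a five-membered ring with sulfur next to nitrogen.

The step drawn here, read from left to right, is a 1,3-dipolar cycloaddition of a nitrile sulfide to an alkyne.

What should a reader anticipate from these structures alone? The forecaster reasoned that the terminal sulfur carried its negative charge poorly, so the dipole should be reactive. It expected the ester group to change little. Bare acetylene should offer no substituent to help. For the energy of the whole step, the forecaster reasoned that a high-energy dipole with a weak nitrogen-sulfur linkage should make the reaction energy strongly negative.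

Before any number can answer, one thing has to be fixed: what exactly is being counted. Barriers are counted from the separated molecules; unless something else is named they are given in electronic energy, in the gas phase, at ωB97M-V/def2-TZVP//B3LYP-D3(BJ)/def2-SVP. How high is the climb on those terms? The calculation gives a 10.1 kcal/mol barrier in electronic energy above the separated molecules at ωB97M-V/def2-TZVP//B3LYP-D3(BJ)/def2-SVP in the gas phase. For this quantity, the blind forecast of 11.0 kcal/mol for the barrier in electronic energy above the separated molecules at ωB97M-V/def2-TZVP//B3LYP-D3(BJ)/def2-SVP in the gas phase was 0.9 kcal/mol too high, which counts as a hit.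

Can the count start elsewhere? Another start yields a 15.6 kcal/mol barrier in electronic energy above the complex of the two partners at ωB97M-V/def2-TZVP//B3LYP-D3(BJ)/def2-SVP in the gas phase. Counted from the complex of the two partners the barrier in electronic energy at B3LYP-D3(BJ)/def2-SVP in the gas phase is 7.5 kcal/mol higher than counted from the separated molecules. Keep basis-set superposition in mind: with a double-zeta basis, partners that sit close use each other's basis functions, so the complex and the saddle point both come out a few kcal/mol too low relative to the separated molecules.

What does a change of method do, with the structures left alone? Keeping the structures of the saddle point and of the minima on both sides as B3LYP-D3(BJ)/def2-SVP gave them, the barrier in electronic energy above the separated molecules in the gas phase is 6.2 kcal/mol at B3LYP-D3(BJ)/def2-SVP, 5.6 kcal/mol at PBE0-D3(BJ)/def2-SVP, 11.4 kcal/mol at ωB97X-D/6-311+G(d,p), 9.7 kcal/mol at ωB97X-D/def2-SVP and 10.1 kcal/mol at ωB97M-V/def2-TZVP. How far does each method stand from the one that made the geometries? To begin with, set against B3LYP-D3(BJ)/def2-SVP, PBE0-D3(BJ)/def2-SVP//B3LYP-D3(BJ)/def2-SVP moves the barrier, counted from the separated molecules, by 0.6 kcal/mol, which counts as about the same, both in electronic energy in the gas phase. Next, set against B3LYP-D3(BJ)/def2-SVP, ωB97X-D/def2-SVP//B3LYP-D3(BJ)/def2-SVP raises the barrier, counted from the separated molecules, by 3.5 kcal/mol, both in electronic energy in the gas phase. For the remaining method, set against B3LYP-D3(BJ)/def2-SVP, ωB97X-D/6-311+G(d,p)//B3LYP-D3(BJ)/def2-SVP raises the barrier, counted from the separated molecules, by 5.2 kcal/mol, both in electronic energy in the gas phase.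

And what of a surrounding medium? One solvent comes first: going from the gas phase to a conductor-like polarizable continuum model of acetonitrile at B3LYP-D3(BJ)/def2-SVP, in electronic energy, raises the barrier, counted from the separated molecules, by 2.4 kcal/mol, and going from the gas phase to the SMD (solvation model based on density) continuum model of acetonitrile at B3LYP-D3(BJ)/def2-SVP, in electronic energy, raises the barrier, counted from the separated molecules, by 2.2 kcal/mol. The other tells its own count: going from the gas phase to a conductor-like polarizable continuum model of toluene at B3LYP-D3(BJ)/def2-SVP, in electronic energy, raises the barrier, counted from the separated molecules, by 1.3 kcal/mol, and going from the gas phase to the SMD (solvation model based on density) continuum model of toluene at B3LYP-D3(BJ)/def2-SVP, in electronic energy, raises the barrier, counted from the separated molecules, by 1.5 kcal/mol.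

Where does the step lead? The path has a -76.1 kcal/mol reaction energy in electronic energy between the minima at the two ends of the path at B3LYP-D3(BJ)/def2-SVP in the gas phase. It also has a -84.0 kcal/mol reaction energy in electronic energy between the minima at the two ends of the path at ωB97M-V/def2-TZVP//B3LYP-D3(BJ)/def2-SVP in the gas phase. The step shows a -89.5 kcal/mol reaction energy in electronic energy between the separate, relaxed molecules of the two sides at ωB97M-V/def2-TZVP//B3LYP-D3(BJ)/def2-SVP in the gas phase. The blind forecast of -72.0 kcal/mol for the reaction energy in electronic energy between the separate, relaxed molecules of the two sides at ωB97M-V/def2-TZVP//B3LYP-D3(BJ)/def2-SVP in the gas phase was 17.5 kcal/mol too high.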